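Student: What happens, bond by bond, when the amino group of `C/N=C/C(N)=O` moves over to the imine nitrogen, and how high is the climb?

Tutor: Let us begin with what the drawing shows. With labels the reaction is `C/[N:9]=[CH:7]/[C:3](=[O:6])[NH2:8]>>C[N:9]([CH:7]=[C:3]=[O:6])[NH2:8]`. C3 is a carbonyl carbon: it carries O6 by a double bond, the amino nitrogen N8 by a single bond, and it is joined to C7. C7 bears one hydrogen and is doubly bonded to N9, and N9 carries a methyl group. In the product `C[N:9]([NH2:8])[CH:7]=[C:3]=[O:6]` the amino group sits on N9. That means N8-N9 forms and C3-N8 breaks. Between the two ends of the chain, C7-N9 drops to a single bond and C3-C7 rises to a double bond. O6 stays doubly bonded to C3 in both drawings, and it stands outside the four-membered ring that N8, C3, C7 and N9 make up at the transition state.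

What would one expect from the structures alone? A forecaster who saw no numbers reasoned that N8 could use its lone pair to reach N9 while still attached to C3, so that the path would run in a single stage with no intermediate. The forecaster judged the product to be much higher in energy than the amide, and it reasoned that the transition state would therefore be late. With a late transition state, the forecaster thought that both bond changes would be far along there, and it expected the two to change together. For the barrier, the forecaster argued that the energy cost of the product, the four-centre geometry and the poor willingness of an imine nitrogen to accept a nitrogen nucleophile would combine into a high value.

Now to the path itself. Two conventions are needed: energies are given in electronic energy at B3LYP-D3(BJ)/def2-SVP in the gas phase, unless something else is named, and a barrier is counted from the minimum at the reactant end of the path; and bond orders are Wiberg bond orders in the IAO basis.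

Look at the two nitrogens and at the amide bond on the way up. 24% into the stretch of the path in which the bonds change, the electronic energy at B3LYP-D3(BJ)/def2-SVP in the gas phase stands at 76.2 kcal/mol above the minimum at the reactant end of the path; N8-N9 is 2.04 Å long (bond order 0.22), C3-N8 is 1.49 Å long (1.01).

Next, keep your eye on the same two bonds just past the top of the profile. 51% into that stretch the energy stands at 89.7 kcal/mol; N8-N9 is 1.71 Å long (bond order 0.85), C3-N8 is 1.64 Å long (0.66).

Does anything interrupt the passage between these points? On the number of stages, the blind forecast that the path would run in one stage holds: along the path the bonds change in one stage.

Where is the top? The transition state lies at 43% of the stretch of the path in which the bonds change. As to its character, the blind forecast that the transition state would be late does not hold: judged by how far the bond changes have come, the transition state is central.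

Which of the two bonds moves when? N8-N9 reaches half of its change at 38% of the stretch of the path in which the bonds change, and C3-N8 reaches half of its change at 54% of that stretch. The sequence: the blind forecast that the two bonds would change together along the path has the numbers leaning against it: they put N8-N9 ahead, though not by enough on every measure for a firm call.

That leaves your question about the height. The path's summit corresponds to a 93.3 kcal/mol barrier in electronic energy above the minimum at the reactant end of the path at B3LYP-D3(BJ)/def2-SVP in the gas phase. On the same geometries, the second method yields a 95.4 kcal/mol barrier in electronic energy above the minimum at the reactant end of the path at ωB97M-V/def2-TZVP//B3LYP-D3(BJ)/def2-SVP in the gas phase. The blind forecast of 65.0 kcal/mol for the barrier in electronic energy above the minimum at the reactant end of the path at B3LYP-D3(BJ)/def2-SVP in the gas phase came out 28.3 kcal/mol too low.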